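The first thought on seeing `c1(ccc(OC)cc1)Cn1cnc2c1n[c:2]([Cl:4])nc2/C=C1\OCc2c1cccc2.C1C[NH:5]CC1>>n1(cnc2c1n[c:2](nc2/C=C1/c2ccccc2CO1)[NH+:5]1CCCC1)Cc1ccc(cc1)OC.[Cl-:4]` goes to the ring carbon that carries chlorine. The change drawn is an attack of a neutral amine at a chlorine-bearing heteroaryl carbon. C2 has a ring nitrogen on each side. The pyrrolidine brings N5, a ring nitrogen with one hydrogen on it. In the product N5 is bonded to C2 and carries a formal positive charge, and Cl4 stands apart as chloride. The C2-N5 bond forms and the C2-Cl4 bond breaks.

The forecaster reasoned that the two ring nitrogens beside C2 would pull electron density from it. It expected C2 to be a reasonable electrophile, though not an outstanding one. The fused imidazole ring and the enol ether vinyl group were expected to feed density into the pyrimidine ring and slow the attack somewhat. The forecaster judged charge separation to be the main cost in the gas phase, with an ammonium centre and a departing chloride arising from two neutral molecules. Only the ring nitrogens and a close contact between the hydrogen on N5 and Cl4 were expected to ease that cost. The forecaster pictured a fairly advanced transition state. It expected the C2-N5 bond to be largely formed there and the C2-Cl4 bond to be strongly stretched as chlorine acquired negative charge. The forecaster reasoned that the barrier would combine an electronic part with the free-energy cost of bringing two separate molecules together, and that the donor groups would push it up slightly.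

The neural network potential OrbMol v2 yielded both energies and geometries. Gas-phase free energy (1 atm, 298 K, Grimme's treatment of low modes) is meant, counted from the isolated molecules. The calculation yields a 28.0 kcal/mol barrier. The blind forecast of 35.0 kcal/mol for the barrier came out 7.0 kcal/mol too high. The path began from a single initial conformer.

GFN2-xTB gave both the charges and the Wiberg bond orders. Now the new bond. The optimised structures give C2-N5 of length 1.46 Å at the product end of the path and a C2-N5 distance of 1.73 Å at the transition state. The guess of 1.70 Å for C2-N5 proved 0.03 Å too short. The same bond shows a bond order of 0.58 for C2-N5. Between the two molecules, the pyrrolidine has given up electron density at the transition state, and the substrate has taken up electron density at the saddle point.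

For the bond to chlorine the computation yields a bond order of 0.78 for C2-Cl4 at the saddle. Its computed distances are a C2-Cl4 distance of 1.75 Å in the path's first minimum and a C2-Cl4 distance of 1.89 Å at the transition state. The forecast of 2.25 Å for C2-Cl4 was 0.36 Å too long. The potential approximates ωB97M-V with def2-TZVPD. The energy of the saddle point was lowered by three tenths of a kcal/mol, to agree with DFT on similar steps.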